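The question is which bonds change in the step `Clc1cccc([C:4]2=[CH:10][C@H:1]3[CH:5]=[CH:6][C@@H:2]2[CH2:7][CH2:9]3)c1>>Clc1cccc(-[c:4]2[cH:10][cH:1][cH:5][cH:6][cH:2]2)c1.[CH2:7]=[CH2:9]`, and what barrier and reaction energy each level of theory gives for it on one set of geometries.

The bonds to break are C1-C9 and C2-C7, the two links that tie the bridge of C7 and C9 to the bridgehead atoms C1 and C2. No link forms between atoms that were unconnected in the reactant. The bridge leaves as ethene: C7-C9, a single bond in the reactant, rises to a double bond. The remaining carbons of the bicycle, C1, C5, C6, C2, C4 and C10, already make up a ring of six atoms in the reactant, drawn with its double bonds at C10-C4 and C6-C5. The chlorophenyl group stands on C4 and stays attached there. In the product this ring is an arene: C1-C10, C1-C5, C4-C2 and C2-C6 gain double-bond character, while C10-C4 and C6-C5 lose some of theirs.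

The step drawn here, read from left to right, is a retro-Diels-Alder loss of an alkene from a bicyclooctadiene to an arene.

The saddle point and the minima on both sides were optimised at B3LYP-D3(BJ)/def2-SVP. Every other level below is a single point on those geometries. Three things are open. How high is the barrier to losing ethene at each level? On which side of zero does the reaction energy lie at each one? And which way, and by how much, does each single point shift the barrier against the level of the geometries?

The answer starts at the level of the geometries. Unless something else is named, an energy here is an electronic energy at B3LYP-D3(BJ)/def2-SVP in the gas phase, and a barrier is counted from the reactant at its lowest located minimum. For the loss of ethene the calculation gives a barrier in electronic energy above the reactant at its lowest located minimum at B3LYP-D3(BJ)/def2-SVP in the gas phase that comes to 29.5 kcal/mol. The step as a whole comes with a reaction energy of -1.8 kcal/mol in electronic energy between the separate, relaxed molecules of the two sides at B3LYP-D3(BJ)/def2-SVP in the gas phase.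

The first single point changes the basis set alone. It yields a barrier in electronic energy above the reactant at its lowest located minimum at B3LYP-D3(BJ)/def2-TZVP//B3LYP-D3(BJ)/def2-SVP in the gas phase that comes to 26.8 kcal/mol. For the whole step it yields a reaction energy of -8.0 kcal/mol in electronic energy between the separate, relaxed molecules of the two sides at B3LYP-D3(BJ)/def2-TZVP//B3LYP-D3(BJ)/def2-SVP in the gas phase. Set against B3LYP-D3(BJ)/def2-SVP, B3LYP-D3(BJ)/def2-TZVP//B3LYP-D3(BJ)/def2-SVP lowers the barrier, counted from the reactant at its lowest located minimum, by 2.7 kcal/mol, both in electronic energy in the gas phase.

The second single point keeps that basis set and changes the functional. Here the saddle point stands at a barrier in electronic energy above the reactant at its lowest located minimum at PBE0-D3(BJ)/def2-TZVP//B3LYP-D3(BJ)/def2-SVP in the gas phase that comes to 33.4 kcal/mol. The two sides of the step are then linked by a reaction energy of 3.8 kcal/mol in electronic energy between the separate, relaxed molecules of the two sides at PBE0-D3(BJ)/def2-TZVP//B3LYP-D3(BJ)/def2-SVP in the gas phase. Set against B3LYP-D3(BJ)/def2-SVP, PBE0-D3(BJ)/def2-TZVP//B3LYP-D3(BJ)/def2-SVP raises the barrier, counted from the reactant at its lowest located minimum, by 3.9 kcal/mol, both in electronic energy in the gas phase.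

The third single point uses another functional again, with the basis set of the optimisation. It yields a barrier in electronic energy above the reactant at its lowest located minimum at ωB97X-D/def2-SVP//B3LYP-D3(BJ)/def2-SVP in the gas phase that comes to 38.1 kcal/mol. The whole step comes with a reaction energy of 5.0 kcal/mol in electronic energy between the separate, relaxed molecules of the two sides at ωB97X-D/def2-SVP//B3LYP-D3(BJ)/def2-SVP in the gas phase. Set against B3LYP-D3(BJ)/def2-SVP, ωB97X-D/def2-SVP//B3LYP-D3(BJ)/def2-SVP raises the barrier, counted from the reactant at its lowest located minimum, by 8.6 kcal/mol, both in electronic energy in the gas phase.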